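The forecaster had only the drawn structures, the list of bonds that change, and the name of the method and the medium. It had no geometry, no energy and no bond order from any calculation. The reaction as drawn is `CC(=O)[C:2]#[N+:9][O-:6].C1CC([CH:4]=[CH2:3])C1>>CC(=O)[C:2]1=[N:9][O:6][C@H:4](C2CCC2)[CH2:3]1`.

What can be read off the drawing? Partner A is `CC(=O)[C:2]#[N+:9][O-:6]`, which bears C2, O6 and N9, and partner B is `[CH2:3]=[CH:4]C1CCC1`, which bears C3 and C4. In partner A the carbon C2 carries an acetyl group and is joined to N9, which in turn bears O6. In partner B the methylene end is C3, and C4 carries a cyclobutyl ring of four carbons. C2-C3 forms and O6-C4 forms, so a ring closes that holds C2, N9, O6, C4 and C3.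

How did the forecaster go on from there? The forecaster reasoned that the acetyl group would make partner A the taker of electrons. It thought the cyclobutyl group a weak giver of electrons, and it reasoned that the alkene would therefore feed electrons into partner A. The forecaster argued that the alkene's weight in that interaction should sit on its unsubstituted carbon. It expected the carbon-carbon contact to be the tighter of the two at the saddle point, and it expected the carbon-oxygen contact to be the longer.

How did it place the saddle point along the path? The forecaster reasoned that the reaction should release much energy, since two pi bonds would become two sigma bonds. From this it inferred that the transition state should come early, with both new bonds still long.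

How did it arrive at a barrier? The forecaster thought the electronic part should be small for this pair. It reasoned that the free energy would be pushed up by the freedom that two molecules should give up on becoming one.

Now the geometry of the saddle point. The reacting atoms form a ring of five atoms there, and the optimised structure has C2-C3 at 2.21 Å at the transition state. On the carbon-carbon distance, the forecast of 2.18 Å for C2-C3 was 0.03 Å too short, which counts as a hit.

What of the second new bond? The same structure shows O6-C4 at 2.66 Å. The forecast of 2.40 Å for O6-C4 was 0.26 Å too short. The two contacts end as C2-C3 at 1.50 Å at the product end of the path and O6-C4 at 1.47 Å.

How is the motion over the saddle point shared out? The structure has a single imaginary frequency of 329i cm-1. Within that mode, C2-C3 makes up 75% of the stretching of the two forming bonds in the imaginary mode, and O6-C4 makes up 25% of the stretching of the two forming bonds in the imaginary mode.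

How far have the bonds come? A word on definitions is needed here: charges are IAO charges and bond orders are Wiberg bond orders in the IAO basis, at B3LYP-D3(BJ)/def2-SVP. By this count C2-C3 stands at 26% of its change in bond order at the transition state, and O6-C4 stands at 15% of its change in bond order. The calculation adds that on average the two forming bonds stand at 21% of their change in bond order. The bonds inside the two partners can be asked about as well. The alkene bond stands at a C3-C4 bond order of 1.70, and partner A shows a C2-N9 bond order of 2.05 with an N9-O6 bond order of 1.46. As to where the saddle point lies, the blind forecast that the transition state would be early holds: this is an early transition state.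

What do the frontier orbitals of the two partners say? In the computed orbital energies, the gap from the HOMO of partner B to the LUMO of partner A at B3LYP-D3(BJ)/def2-SVP, 4.7 eV, is smaller than the gap from the HOMO of partner A to the LUMO of partner B at B3LYP-D3(BJ)/def2-SVP, 7.9 eV.

Where does the reaction end in energy? The convention comes before any value: what follows is free energy (low modes after Grimme, 1 M) at ωB97M-V/def2-TZVP on geometries from B3LYP-D3(BJ)/def2-SVP in the gas phase wherever nothing else is named, with each barrier counted from the separated molecules. The closed ring lies at a -41.0 kcal/mol reaction energy in free energy (low modes after Grimme, 1 M) between the separate, relaxed molecules of the two sides at ωB97M-V/def2-TZVP//B3LYP-D3(BJ)/def2-SVP in the gas phase.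

How high is the climb? Two of the other functionals can be asked on the same structures. One of them yields a barrier of 17.7 kcal/mol in free energy (low modes after Grimme, 1 M) above the separated molecules at B3LYP-D3(BJ)/def2-TZVP//B3LYP-D3(BJ)/def2-SVP in the gas phase. Another yields a barrier of 19.4 kcal/mol in free energy (low modes after Grimme, 1 M) above the separated molecules at ωB97X-D/def2-SVP//B3LYP-D3(BJ)/def2-SVP in the gas phase. The reference method arrives at a barrier of 20.2 kcal/mol in free energy (low modes after Grimme, 1 M) above the separated molecules at ωB97M-V/def2-TZVP//B3LYP-D3(BJ)/def2-SVP in the gas phase. Set against that value, the blind forecast of 23.0 kcal/mol for the barrier in free energy (low modes after Grimme, 1 M) above the separated molecules at ωB97M-V/def2-TZVP//B3LYP-D3(BJ)/def2-SVP in the gas phase was 2.8 kcal/mol too high.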